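A ring of six reacting atoms carries the bond changes of this step at the saddle point: `[CH2:2]=[CH2:1].NO[C:3](N)([OH:7])[CH3:9]>>NO[C:3](N)=[O:7].[CH3:2][CH2:1][CH3:9]`. Sorted by what happens to the bonds, this step stands with steps that start from two molecules, from a public data set, recomputed at one level, in which likewise a carbon-carbon bond forms, a carbon-hydrogen bond forms, a carbon-carbon bond breaks, a hydrogen-oxygen bond breaks, a carbon-oxygen single bond becomes a double bond and a carbon-carbon double bond becomes a single bond. For the class it counts which bonds change and which of them share an atom, nothing else in the molecules; no member has more than 10 non-hydrogen atoms. One partner is ethene: C1 and C2 are joined by a double bond, and each bears two hydrogens. The other partner is built round one carbon, C3, which holds four different groups: a methyl group through C9, a hydroxyl group made of O7 and H7, an amino group, and an aminooxy group bound through its oxygen. At the hydroxyl group, H7-O7 breaks, and on the ethene side C2-H7 forms. At C3, C9-C3 breaks, and C1-C9 forms on the other ethene carbon. C3-O7 rises to a double bond, and C1-C2 drops to a single bond. Two molecules come out. One is propane: C1 is its methylene, bound to C2 and C9, and C2 is a methyl end with the former H7 as its third hydrogen. The other is a carbonyl compound in which C3 bears O7 by the double bond, the amino group and the aminooxy group. The two barriers are taken from the separated molecules; one level serves throughout, B3LYP-D3(BJ)/def2-SVP in the gas phase, for geometries and harmonic frequencies too; in this class two molecules meet at the saddle point. The energy that vibrations keep at absolute zero, the zero-point energy, differs between starting point and saddle point: that difference is added to the electronic barrier. With zero-point energy the barrier of this step reads 64.6 kcal/mol, in electronic energy 67.8 kcal/mol: they differ by the correction, -3.2 kcal/mol. Four in five of 67 counted steps of the class show a correction from -3.3 kcal/mol to -1.3 kcal/mol, median -2.2 kcal/mol; this step's correction lies inside that range. With 2.2 kcal/mol taken off, the electronic barrier met the barrier with zero-point energy within 1.1 kcal/mol in at least four of five counted steps; the same serves for a further step of the class. The rule's answer for this step is 65.6 kcal/mol, the calculated barrier 64.6 kcal/mol; they part by 1.0 kcal/mol: inside the margin.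

How often such an estimate holds was counted on some computed cases of the class; for further cases it may hold less often.

With the geometries unchanged, a better level, ωB97M-V/def2-TZVP, gives this step an electronic barrier of 79.7 kcal/mol.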